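Let us put the step on the board: `C[C@H](c1ccccc1F)[CH:5]=[O+:4][BH-:3](C)C>>C[C@H](c1ccccc1F)[CH2:5][O:4][B:3](C)C`. H3-C5 has to form and B3-H3 has to break. As drawn, from left to right, this step is a hydride shift from boron to carbon in the Lewis adduct of a borane and a carbonyl compound.

Let us read the left side together. B3 carries H3 and two methyl groups, bears a formal minus charge, and is joined to O4. O4 bears a formal plus charge and has a double bond to C5. C5 is also bound to a stereocentre that carries a methyl group and a benzene ring, with one fluorine on the ring carbon beside the point of attachment. On the right side, the former H3 stands on C5, C5-O4 drops to a single bond, and both formal charges are gone. B3 is now a neutral boron with two methyl groups and O4. We see no bond at the stereocentre drawn as changing.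

Three questions stand open on the board. How high is the saddle point between these two ends? How far does that number move when the same structures go to other levels of theory? And where does the step lead?

We fix our convention now: energies are given in electronic energy at ωB97M-V/def2-TZVP//B3LYP-D3(BJ)/def2-SVP in the gas phase, unless something else is named, and a barrier is counted from the reactant at its lowest located minimum. The calculation has the step pass over a barrier of 11.0 kcal/mol in electronic energy above the reactant at its lowest located minimum at ωB97M-V/def2-TZVP//B3LYP-D3(BJ)/def2-SVP in the gas phase.

That is one number for one saddle point, and we want to see its neighbours. We hold the geometries as they are and change only the method behind the energies. Keeping the structures of the saddle point and of the minima on both sides as B3LYP-D3(BJ)/def2-SVP gave them, the barrier in electronic energy above the reactant at its lowest located minimum in the gas phase is 11.9 kcal/mol at B3LYP-D3(BJ)/def2-SVP, 12.1 kcal/mol at M06-2X/6-31G(d), 9.5 kcal/mol at PBE0-D3(BJ)/def2-TZVP, 12.5 kcal/mol at ωB97X-D/def2-SVP and 11.0 kcal/mol at ωB97M-V/def2-TZVP. We now line these up one at a time against the method that produced the geometries. In electronic energy in the gas phase, the change from B3LYP-D3(BJ)/def2-SVP to M06-2X/6-31G(d)//B3LYP-D3(BJ)/def2-SVP moves the barrier, counted from the reactant at its lowest located minimum, by 0.2 kcal/mol, which counts as about the same. Next on the board, in electronic energy in the gas phase, the change from B3LYP-D3(BJ)/def2-SVP to PBE0-D3(BJ)/def2-TZVP//B3LYP-D3(BJ)/def2-SVP lowers the barrier, counted from the reactant at its lowest located minimum, by 2.4 kcal/mol. And on our third line, in electronic energy in the gas phase, the change from B3LYP-D3(BJ)/def2-SVP to ωB97X-D/def2-SVP//B3LYP-D3(BJ)/def2-SVP moves the barrier, counted from the reactant at its lowest located minimum, by 0.6 kcal/mol, which counts as about the same.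

That leaves our last question, so we go back to the right side of the board, with the former H3 on C5 and the formal charges gone. The step has a reaction energy in electronic energy between the minima at the two ends of the path at ωB97M-V/def2-TZVP//B3LYP-D3(BJ)/def2-SVP in the gas phase that comes to -48.1 kcal/mol. The path also has a reaction energy in electronic energy between the minima at the two ends of the path at B3LYP-D3(BJ)/def2-SVP in the gas phase that comes to -48.4 kcal/mol.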